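Study notes on one step, for later use. The drawing comes first: `C[N+:4](C)(C)[N-:5][C:9](=[O:3])[CH2:6]c1ccc(Cl)cc1>>C[N:4](C)C.Clc1ccc([CH2:6][N:5]=[C:9]=[O:3])cc1`.

Reading the left side: N4 carries three methyl groups and the formal plus charge. N5 stands next to it, carries the formal minus charge and links N4 to the acyl carbon C9. C9 holds the carbonyl oxygen O3 and the methylene carbon C6, and C6 carries the para-chlorophenyl ring. On the right side, N4 has left as a neutral amine that keeps its three methyl groups. C6 now sits on N5, and C9 stands between N5 and O3 with a double bond to each. Neither molecule on the right carries a formal charge. Going through the drawn bonds: C6-N5 forms, C6-C9 breaks, and N5-N4 breaks. That makes one bond formed and two broken, and C9-N5 rises to a double bond in the same step.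

As drawn, from left to right, this step is a Curtius-type rearrangement of an N-acyl aminimide, the carbon group passing from the acyl carbon to nitrogen as the tertiary amine leaves.

Two things stay open from the drawing alone. How high is the saddle point above the reactant? And how far does that number differ from level to level? The saddle point and the minima on both sides were optimised at B3LYP-D3(BJ)/def2-SVP in the gas phase, and each other level here is a single point on those geometries.

What follows is electronic energy at B3LYP-D3(BJ)/def2-SVP in the gas phase, with each barrier counted from the reactant at its lowest located minimum, wherever nothing else is named. For the level that found the structures, the calculation has a barrier that comes to 31.4 kcal/mol above the reactant at its lowest located minimum, in electronic energy at B3LYP-D3(BJ)/def2-SVP in the gas phase. The first single point gives a barrier that comes to 29.0 kcal/mol above the reactant at its lowest located minimum, in electronic energy at B3LYP/6-31G(d)//B3LYP-D3(BJ)/def2-SVP in the gas phase. A new functional on that basis set gives a barrier that comes to 38.6 kcal/mol above the reactant at its lowest located minimum, in electronic energy at M06-2X/6-31G(d)//B3LYP-D3(BJ)/def2-SVP in the gas phase. Keeping this functional and changing the basis set gives a barrier that comes to 37.4 kcal/mol above the reactant at its lowest located minimum, in electronic energy at M06-2X/def2-TZVP//B3LYP-D3(BJ)/def2-SVP in the gas phase. A third functional on that basis set gives a barrier that comes to 36.1 kcal/mol above the reactant at its lowest located minimum, in electronic energy at ωB97X-D/def2-TZVP//B3LYP-D3(BJ)/def2-SVP in the gas phase.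

Now the two ends of the step, with the levels in the same order. The level of the geometries has a -14.7 kcal/mol reaction energy between the separate, relaxed molecules of the two sides, in electronic energy at B3LYP-D3(BJ)/def2-SVP in the gas phase. The first single point has a -19.0 kcal/mol reaction energy between the separate, relaxed molecules of the two sides, in electronic energy at B3LYP/6-31G(d)//B3LYP-D3(BJ)/def2-SVP in the gas phase. The second has a -9.4 kcal/mol reaction energy between the separate, relaxed molecules of the two sides, in electronic energy at M06-2X/6-31G(d)//B3LYP-D3(BJ)/def2-SVP in the gas phase. The third has a -12.9 kcal/mol reaction energy between the separate, relaxed molecules of the two sides, in electronic energy at M06-2X/def2-TZVP//B3LYP-D3(BJ)/def2-SVP in the gas phase. The fourth has a -15.4 kcal/mol reaction energy between the separate, relaxed molecules of the two sides, in electronic energy at ωB97X-D/def2-TZVP//B3LYP-D3(BJ)/def2-SVP in the gas phase.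

Back to the barrier, this time with each single point set against the geometry's own level, in the same order again. For the first single point, in electronic energy in the gas phase, the change from B3LYP-D3(BJ)/def2-SVP to B3LYP/6-31G(d)//B3LYP-D3(BJ)/def2-SVP lowers the barrier, counted from the reactant at its lowest located minimum, by 2.4 kcal/mol. For the second, in electronic energy in the gas phase, the change from B3LYP-D3(BJ)/def2-SVP to M06-2X/6-31G(d)//B3LYP-D3(BJ)/def2-SVP raises the barrier, counted from the reactant at its lowest located minimum, by 7.2 kcal/mol. For the third, in electronic energy in the gas phase, the change from B3LYP-D3(BJ)/def2-SVP to M06-2X/def2-TZVP//B3LYP-D3(BJ)/def2-SVP raises the barrier, counted from the reactant at its lowest located minimum, by 6.0 kcal/mol. For the fourth, in electronic energy in the gas phase, the change from B3LYP-D3(BJ)/def2-SVP to ωB97X-D/def2-TZVP//B3LYP-D3(BJ)/def2-SVP raises the barrier, counted from the reactant at its lowest located minimum, by 4.7 kcal/mol.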